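In the step `FC(F)(F)[C:4]1=[C:10](Cl)[C:9](=[O:5])[C:8](=[O:6])[O:7]1>>[O+:6]#[C-:8].FC(F)(F)[C:4](=[O:7])[C:10](Cl)=[C:9]=[O:5]`, which bonds change between which atoms, and how high is the barrier?

C4 carries the trifluoromethyl group, and its neighbour C10 carries a chlorine atom. C9 bears the carbonyl oxygen O5, C8 bears the carbonyl oxygen O6, and C8 and C9 are bonded to each other. O7 is the ring oxygen, bonded to C4 and to C8. The reactant is a five-membered ring of C4, C10, C9, C8 and O7, with its one carbon-carbon double bond between C4 and C10; C8 with O6 and O7 makes up a cyclic ester, and C9 with O5 a ketone.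

The step drawn here, read from left to right, is a loss of carbon monoxide from a furan-2,3-dione to an alpha-oxoketene.

Two ring bonds break, O7-C8 and C8-C9, and these are the two ring bonds at C8. C8 therefore departs with O6 as its sole partner, and C8-O6 rises to a triple bond in `[C-]#[O+]`. With the ring open at these two places, the atoms O7, C4, C10, C9 and O5 form an open chain, `[O:5]=[C:9]=[C:10](Cl)[C:4](=[O:7])C(F)(F)F`. O7 remains on C4, and O7-C4 rises to a double bond, which makes O7 a carbonyl oxygen on the carbon bearing the trifluoromethyl group. C10-C4 drops to a single bond. C9-C10 rises to a double bond, and C10 retains its chlorine atom. C9-O5 is drawn as a double bond on each side of the arrow, and C9 now bears two double bonds, one to C10 and one to O5.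

The geometries come from B3LYP-D3(BJ)/def2-SVP; the barriers, electronic energies in the gas phase, count from the reactant at its lowest located minimum. At B3LYP-D3(BJ)/def2-SVP this step's barrier is 27.7 kcal/mol, at ωB97M-V/def2-TZVP 27.5 kcal/mol: a move by -0.2 kcal/mol. Over 219 steps of the class, computed alike, that change has a median of -0.5 kcal/mol; its middle eight tenths run from -2.4 kcal/mol to +0.3 kcal/mol: this step lies inside that span. A small median move, -0.5 kcal/mol: on a next step of this class computed alike allow for 1.9 kcal/mol around the barrier at B3LYP-D3(BJ)/def2-SVP with the median added: so near the sum came to the barrier at ωB97M-V/def2-TZVP in eight of ten or more of these steps. For this step too the sum came within the allowance: 27.2 kcal/mol, 0.3 kcal/mol from its barrier at ωB97M-V/def2-TZVP.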